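`C[C:6]1=[CH:2][C:7](=O)[C@@:8]1(C)C1OCCO1`

I start with what is drawn. The carbonyl carbon C7 sits in a four-membered ring. Its neighbours in the ring are C2 and C8. C2 carries one hydrogen and is double-bonded to C6. C6 carries a methyl group. C8 is the crowded-looking corner of the drawing: it has no hydrogen, and it holds a methyl group and a dioxolane ring. That dioxolane ring is attached through its carbon between the two oxygens. So the atom at one end of the C7-C8 bond is a carbonyl carbon, and the atom at the other end is quaternary.

Now the step itself: `C[C:6]1=[CH:2][C:7](=O)[C@@:8]1(C)C1OCCO1>>C/[C:6]([CH:2]=[C:7]=O)=[C:8](/C)C1OCCO1`.

I read the changes off the two sides. One bond breaks, and that is C7-C8. No new sigma link appears anywhere. C7-C2 rises to a double bond. C6-C8 rises to a double bond. C2-C6 drops to a single bond. C7 keeps its oxygen, and on the right it is the central carbon of a cumulated unit. The methyl group on C6 stays where it is. The methyl group and the dioxolane ring stay on C8. The ring is gone.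

The step drawn here, read from left to right, is an electrocyclic ring opening of a cyclobutenone to a vinylketene.

What should this cost, going by the structures alone? The forecaster reasoned that the quaternary C8 would weaken the breaking bond. It thought that the oxygen-bearing group on C8 would stabilise the developing terminus. The forecaster expected a barrier slightly below that of the parent. Where should the transition state sit? The forecaster reasoned that a step neither strongly uphill nor strongly downhill should have a central transition state. And how many stages should there be? The forecaster pictured the breaking and the twist occurring together, so the path should run in one stage.

That is the picture I carry in. Now I turn to the calculation. The level is B3LYP-D3(BJ)/def2-SVP in the gas phase and the energies are given in electronic energy, unless something else is named; a barrier is counted from the minimum at the reactant end of the path. Bond orders are Wiberg bond orders in the IAO basis.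

I step onto the path. The breaking bond is the thing to watch, so I go straight to a point near the top of the climb and look at it there. 50% into the stretch of the path in which the bonds change, the electronic energy at B3LYP-D3(BJ)/def2-SVP in the gas phase stands at 29.3 kcal/mol above the minimum at the reactant end of the path; C7-C8 is 2.11 Å long (bond order 0.43).

Where is the top itself? The transition state lies at 54% of the stretch of the path in which the bonds change. How far along is the breaking bond by then? C7-C8 is half changed at 46% of that stretch.

Next I want the height. The climb ends at a barrier of 29.5 kcal/mol in electronic energy above the minimum at the reactant end of the path at B3LYP-D3(BJ)/def2-SVP in the gas phase. Beside it stands a barrier of 32.3 kcal/mol in electronic energy above the minimum at the reactant end of the path at ωB97M-V/def2-TZVP//B3LYP-D3(BJ)/def2-SVP in the gas phase.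

I stop here and settle the accounts one at a time. On the height: the blind forecast of 29.0 kcal/mol for the barrier in electronic energy above the minimum at the reactant end of the path at B3LYP-D3(BJ)/def2-SVP in the gas phase came out 0.5 kcal/mol too low, which counts as a hit. Turning to the place of the saddle point, the blind forecast that the transition state would be central does not hold: judged by how far the bond changes have come, the transition state is late. The forecast that the path would run in one stage holds: the path runs in one stage.

One thing is left to look at. I go on past the saddle point and check the same breaking bond once more, at the far edge of the stretch where the bonds change. 97% into the stretch of the path in which the bonds change, the electronic energy at B3LYP-D3(BJ)/def2-SVP in the gas phase stands at 21.5 kcal/mol above the minimum at the reactant end of the path; C7-C8 is 2.57 Å long (bond order 0.10).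

I still need the distance to the other end of the path.

The point at 97% of that stretch is not the path's end: its energy stands 15.5 kcal/mol above the minimum at the product end of the path. The calculation gives a reaction energy of 6.0 kcal/mol in electronic energy between the minima at the two ends of the path at B3LYP-D3(BJ)/def2-SVP in the gas phase.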